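`C(CN1C(c2ccc([C@]3(C)CC(C)(CCC3)C)[c:7](c2C1)[CH:9]C)=O)(C)C.COC([CH:2]=[CH2:1])=O`

The forecaster pictured a radical at C9 and an alkene at C1 and C2 on seeing this reaction: `C(CN1C(c2ccc([C@]3(C)CC(C)(CCC3)C)[c:7](c2C1)[CH:9]C)=O)(C)C.COC([CH:2]=[CH2:1])=O>>C(=O)(OC)[CH:2][CH2:1][C@H:9](C)[c:7]1c(ccc2c1CN(CC(C)C)C2=O)[C@]1(CCCC(C1)(C)C)C`.

The drawing shows an addition of a carbon radical to an alkene that bears an acceptor group.

How high should the barrier be? The forecaster reasoned that the step would release energy and would keep a barrier that could not be neglected. It reasoned that the ring next to C9 would stabilise the radical. It argued that C9 should give up this delocalisation as it pyramidalised. The forecaster judged the radical to be only mildly nucleophilic, with the lactam carbonyl slightly weakening its polar match with the methyl acrylate. The ester group should give some polar help, and an early transition state should benefit from the energy released.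

What of the large ring group beside C7? The forecaster thought this group mattered more. It might twist the radical centre out of conjugation, and that would raise the radical's energy. It should also shield C9 from the incoming alkene.

What does the attraction between the partners do? The forecaster reasoned that the large substrate should hold the methyl acrylate through dispersion, and that part of this attraction would be lost at the saddle point. That loss would add to the barrier. The forecaster concluded with a single figure for it.

And the forming bond? The forecaster expected a long C9-C1 distance for a stabilised radical with an early transition state. It reasoned that the groups around C9 would keep the bond from shortening much.

Now the calculation. Both energies and geometries were taken from the neural network potential OrbMol v2. Gas-phase electronic energy is meant, measured from the two partners' complex.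

What separates the two sides of the step in energy? The calculation assigns the step a -11.3 kcal/mol reaction energy from one end of the path to the other.

How high does the barrier lie? The transition state gives a barrier that comes to 11.4 kcal/mol. The blind guess of 11.5 kcal/mol for the barrier came out 0.1 kcal/mol too high. The start is one located arrangement of the partners, in one conformer, which need not be the lowest.

What do the bonds beside the new one look like? C1-C2 is drawn as a double bond in the methyl acrylate and as a single bond in the product. The computed structures have a C1-C2 separation of 1.33 Å at the reactant end, a C1-C2 distance of 1.36 Å in the transition state and a C1-C2 distance of 1.48 Å at the product end. Next to the ring, the same three structures have C7-C9 measuring 1.41 Å at the reactant end of the path, a C7-C9 distance of 1.45 Å in the transition state and a C7-C9 distance of 1.52 Å in the path's last minimum.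

There remains C9-C1, the new bond of this step. The optimised structures carry a C9-C1 distance of 1.56 Å at the product end of the path and a C9-C1 distance of 2.18 Å at the transition state. The forecast of 2.29 Å for C9-C1 proved 0.11 Å too long. The potential was trained to match ωB97M-V in def2-TZVPD.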